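Two bonds have to be made in `Fc1cccc([C:3]#[N+:7][O-:8])c1.C[C:9]#[C:1]C=O>>C[c:9]1[c:3](-c2cccc(F)c2)[n:7][o:8][c:1]1C=O`, namely C3-C9 and O8-C1, and none has to be broken outright. Take the left side first. C3 carries the fluorinated benzene ring and is joined to N7 by a triple bond. N7 bears a positive formal charge and is joined to O8, which bears a negative one. Now the partner: C9 carries the methyl group, C1 carries the aldehyde group, and a triple bond joins these two carbons.

The step drawn here, read from left to right, is a 1,3-dipolar cycloaddition of a nitrile oxide to an alkyne.

Now look at the right side. The product is a ring of five atoms, with the fluorinated benzene ring on C3, the methyl group on C9 and the aldehyde group on C1. You will see that N7-O8 stays in that ring, and that the pairs C3-N7 and C9-C1, triple on the left, stand as ring bonds on the right.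

So the drawing tells you which atoms meet. What it leaves open is the path between the two sides, and that is what we follow now, with the terms agreed at the start.

Energies are given in electronic energy at B3LYP-D3(BJ)/def2-SVP in the gas phase and a barrier is counted from the complex of the two partners, unless something else is named. For the bonds, the charges are IAO charges and the bond orders are of Wiberg's kind, in the IAO basis.

Where does the transition state lie? The transition state comes at 25% of the stretch of the path in which the bonds change. Put your eye on C3-C9 and O8-C1 at that spot: the point at 25% of the stretch of the path in which the bonds change has an electronic energy at B3LYP-D3(BJ)/def2-SVP in the gas phase of 19.7 kcal/mol above the complex of the two partners, with 2.15 Å for C3-C9 (bond order 0.30), 2.35 Å for O8-C1 (0.18).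

How high is the climb? The climb comes out as a 19.7 kcal/mol barrier above the complex of the two partners, in electronic energy at B3LYP-D3(BJ)/def2-SVP in the gas phase. Beside it stands a 21.0 kcal/mol barrier above the complex of the two partners, in electronic energy at ωB97M-V/def2-TZVP//B3LYP-D3(BJ)/def2-SVP in the gas phase.

How far have the bond changes come at that spot? Judged by how far the bond changes have come at the transition state, 21% on average (under 40% early, over 60% late), the transition state is early; the per cent of the stretch says where it lies on the way, which is another measure.

Do C3-C9 and O8-C1 change together or one after the other? Along the path C3-C9 changes before O8-C1. Take the two bonds one at a time: C3-C9 reaches half of its change at 43% of the stretch of the path in which the bonds change, and O8-C1 reaches half of its change at 60% of that stretch. The path has a single stage.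

Now go on towards the right side of the reaction, and keep your eye on the same two labels, C3-C9 and O8-C1: the point at 97% of the stretch of the path in which the bonds change has an electronic energy at B3LYP-D3(BJ)/def2-SVP in the gas phase of 44.9 kcal/mol below the complex of the two partners, with 1.48 Å for C3-C9 (bond order 1.15), 1.50 Å for O8-C1 (1.00).

The path goes on beyond the point at 97% of that stretch: the energy there is still 27.5 kcal/mol above the minimum at the product end of the path. The calculation gives a reaction energy that comes to -72.4 kcal/mol between the minima at the two ends of the path, in electronic energy at B3LYP-D3(BJ)/def2-SVP in the gas phase.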